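`O=[C:3]1[CH:2]=[C:4](c2ccc(Br)cc2)[CH2:8]1`

A carbonyl group sits on C3, and a bromophenyl group, with its bromine para to the point of attachment, sits on C4. C2 carries one hydrogen and lies between these two substituted carbons, joined to C3 by a single bond and to C4 by a double bond. C8 is a methylene carbon bonded to both C4 and C3, and with it the atoms C3, C2, C4 and C8 close a ring. The step as drawn is `O=[C:3]1[CH:2]=[C:4](c2ccc(Br)cc2)[CH2:8]1>>O=[C:3]=[CH:2][C:4](c1ccc(Br)cc1)=[CH2:8]`. The step drawn here, read from left to right, is an electrocyclic ring opening of a cyclobutenone to a vinylketene.

Setting the two sides of the arrow against each other, C3-C8 breaks and the ring is gone. C2 and C4 link C3 to C8 along the other side of the ring, and each of these links changes its drawn order. C3-C2 rises to a double bond, so C3 stands with double bonds to oxygen and to C2. C4-C8 rises to a double bond, and C8 becomes a methylene end. C2-C4 drops to a single bond. Opening C3-C8 leaves an open chain running from the oxygen through C3, C2 and C4 to C8, and the bromophenyl group stays on C4 on both sides.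

The path between these two drawings belongs to the calculation. What follows is electronic energy at B3LYP-D3(BJ)/def2-SVP in the gas phase wherever nothing else is named, with each barrier counted from the minimum at the reactant end of the path. Charges are IAO charges and bond orders are Wiberg bond orders in the IAO basis. The path has a single stage.

In the calculation, C3-C8 is the bond to read along the path: once 27% of the stretch of the path in which the bonds change lies behind, the electronic energy at B3LYP-D3(BJ)/def2-SVP in the gas phase has come to 17.4 kcal/mol above the minimum at the reactant end of the path; C3-C8 measures 1.87 Å (bond order 0.73).

Where does the transition state lie? The transition state lies at 55% of the stretch of the path in which the bonds change. How high does it stand? The calculation finds a 25.2 kcal/mol barrier at B3LYP-D3(BJ)/def2-SVP in the gas phase, in electronic energy, above the minimum at the reactant end of the path. Beside it stands a 27.6 kcal/mol barrier at ωB97M-V/def2-TZVP//B3LYP-D3(BJ)/def2-SVP in the gas phase, in electronic energy, above the minimum at the reactant end of the path.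

Where along the stretch does C3-C8 reach the midpoint of its change in bond order? C3-C8 is half changed at 51% of the stretch of the path in which the bonds change. How far has the breaking bond changed at the transition state itself? At the transition state the breaking bond stands at 56% of its change in bond order; under 40% counts as early and over 60% as late, so it is central; the per cent of the stretch measures something else, the place on the way.

Beyond the transition state, read C3-C8 again: once 96% of the stretch of the path in which the bonds change lies behind, the electronic energy at B3LYP-D3(BJ)/def2-SVP in the gas phase has come to 13.0 kcal/mol above the minimum at the reactant end of the path; C3-C8 measures 2.44 Å (bond order 0.11). The point at 96% of that stretch is not the path's end: its energy stands 11.5 kcal/mol above the minimum at the product end of the path. The step has a 1.5 kcal/mol reaction energy at B3LYP-D3(BJ)/def2-SVP in the gas phase, in electronic energy, between the minima at the two ends of the path.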